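`O=[C:9]=[CH:2]F.COC(=O)OC[CH:3]=[O:4]>>COC(=O)OC[C@H:3]1[C@H:2](F)[C:9](=O)[O:4]1`

`CS[CH:2]=[C:9]=O.COC(=O)OC[CH:3]=[O:4]>>COC(=O)OC[C@@H:3]1[C@@H:2](SC)[C:9](=O)[O:4]1`

Taken from left to right as drawn, the one reaction is a [2+2] cycloaddition of a ketene with a carbonyl compound to a beta-lactone and so is the other.

Same in the fluoro member and the methylthio member: the aldehyde on the left-hand side, with C3 as its carbonyl carbon and O4 as its carbonyl oxygen. C3 is attached to a methylene group, and that methylene carries a methyl carbonate through an oxygen. The other molecule on the left is a ketene in each case, with C9 as its central carbon, double-bonded to C2 and to its own oxygen. The right-hand side is one molecule in each case, a beta-lactone, with a four-membered ring. Two bonds are new on the right: C2-C3 forms and C9-O4 forms. Gone are two double bonds: C2-C9 drops to a single bond, and C3-O4 drops to a single bond. The ring runs C2, C3, O4, C9 and back to C2. Now the one changed group: the fluoro member has a fluorine on C2, and the methylthio member has a methylthio group, attached to C2 through sulfur. On both sides the group is directly on C2, an atom whose bonds change. On the left C2 is the ketene's end carbon; on the right it is the ring carbon between C3 and C9.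

Which member has the lower, that is the more negative, reaction energy is said only for differences above 1.0 kcal/mol; both reaction energies are defined alike: the difference between the separate, relaxed molecules of the two sides, with the left-hand side subtracted; reactants and products keep the structures optimised at B3LYP-D3(BJ)/def2-SVP, at whichever level their energy is computed; the reaction energies compared are electronic ones, for the gas phase.

Taken at B3LYP/def2-SVP, the reaction energy is -41.6 kcal/mol in the fluoro member's case and -27.3 kcal/mol in the methylthio member's: the fluoro member is lower in reaction energy by 14.3 kcal/mol.

The fluoro member has a reaction energy of -45.6 kcal/mol at B3LYP-D3(BJ)/def2-SVP, the methylthio member one of -33.3 kcal/mol, so that the fluoro member lies 12.3 kcal/mol lower.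

The difference, the methylthio member's reaction energy less the fluoro member's, is what a formal exchange would cost or give: the methylthio member's reaction forwards together with the fluoro member's backwards.

As the level changes, the fluoro member's reaction energy shifts by -4.0 kcal/mol, the methylthio member's by -6.0 kcal/mol; the difference between the two changes by 2.0 kcal/mol, from +14.3 kcal/mol to +12.3 kcal/mol.

In this class, where 461 pairs of 357 reactions are counted, the median sizes are 5.4 kcal/mol for the shift of a reaction energy and 0.9 kcal/mol for the change of a difference; in eight pairs out of ten the change stays at 1.5 kcal/mol or less; for the 396 pairs that can be ranked at B3LYP/def2-SVP, the ranking at B3LYP-D3(BJ)/def2-SVP is the same in 379, reversed in none and too close to call in 17; that count includes this pair.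

If a further pair from the class is to be judged, the difference at B3LYP/def2-SVP serves as the estimate at B3LYP-D3(BJ)/def2-SVP, to within 1.5 kcal/mol eight times out of ten; in 379 of the 396 ranked pairs the lower member stays the same; for a single reaction energy the median shift is 5.4 kcal/mol, two times the difference's 0.9 kcal/mol or more; agreement between the two settings is counted; the accuracy of either level is a separate matter.

This pair: a change of 2.0 kcal/mol in the difference, outside the 1.5 kcal/mol that covers eight pairs in ten; and the fluoro member keeps the lower reaction energy from B3LYP/def2-SVP to B3LYP-D3(BJ)/def2-SVP.

How often such an estimate holds was counted on some computed cases of the class; for further cases it may hold less often.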